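`Cl[C:3]([CH:9]=[CH2:1])=[CH2:2].CO[C:7]1=[CH:8]CCC1=O`

Look at the ring of six reacting atoms with me: C1, C9, C3 and C2 come from the diene `C=CC(=C)Cl`, and C7 and C8 come from the second molecule, `COC1=CCCC1=O`. With labels the whole step is `Cl[C:3]([CH:9]=[CH2:1])=[CH2:2].CO[C:7]1=[CH:8]CCC1=O>>CO[C@@:7]12C(=O)CC[C@@H:8]1[CH2:2][C:3](Cl)=[CH:9][CH2:1]2`. What do the drawn structures tell you? C1-C7 forms and C2-C8 forms. C9-C3 rises to a double bond. C1-C9 drops to a single bond, C3-C2 drops to a single bond, and C7-C8 drops to a single bond. The chlorine stands on C3 and the methoxy group on C7. The transition state treated here is the exo one.

Now you ask: how high is the barrier? That question has several correct answers for one and the same saddle point, and you need a convention before any of them. Here it is: unless something else is named, an energy here is an electronic energy at ωB97M-V/def2-TZVP on geometries from B3LYP-D3(BJ)/def2-SVP in the gas phase, and a barrier is counted from the separated molecules. Under that convention the saddle point stands for a 21.2 kcal/mol barrier in electronic energy above the separated molecules at ωB97M-V/def2-TZVP//B3LYP-D3(BJ)/def2-SVP in the gas phase.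

What happens when you change the kind of energy and keep everything else? Walk along the ladder. As a start, going from electronic energy to electronic energy with zero-point energy at B3LYP-D3(BJ)/def2-SVP in the gas phase raises the barrier, counted from the separated molecules, by 1.5 kcal/mol. One rung on, going from electronic energy to enthalpy at B3LYP-D3(BJ)/def2-SVP in the gas phase moves the barrier, counted from the separated molecules, by 0.9 kcal/mol, which counts as about the same. And the free energy? Here going from electronic energy to free energy (harmonic, 1 atm) at B3LYP-D3(BJ)/def2-SVP in the gas phase raises the barrier, counted from the separated molecules, by 15.0 kcal/mol. With that correction you arrive at a 36.2 kcal/mol barrier in free energy (harmonic, 1 atm) above the separated molecules at ωB97M-V/def2-TZVP//B3LYP-D3(BJ)/def2-SVP in the gas phase.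

Next comes the treatment of the low modes after Grimme. It touches the entropy alone and leaves every other thermal term harmonic: each vibration gets an entropy between that of a harmonic oscillator and that of a free rotor, leaning toward the rotor as the vibration gets softer. What does it do to the free energy of activation? For our saddle point this treatment leads to a 36.7 kcal/mol barrier in free energy (low modes after Grimme, 1 atm) above the separated molecules at ωB97M-V/def2-TZVP//B3LYP-D3(BJ)/def2-SVP in the gas phase.

Now hold the geometries fixed and change the level of theory. What does each level say? Side by side, the barrier in electronic energy above the separated molecules in the gas phase, always with the saddle point and the minima on both sides as optimised at B3LYP-D3(BJ)/def2-SVP, comes to 11.9 kcal/mol at B3LYP-D3(BJ)/def2-SVP, 20.3 kcal/mol at M06-2X/def2-TZVP, 10.6 kcal/mol at PBE0-D3(BJ)/def2-SVP and 21.2 kcal/mol at ωB97M-V/def2-TZVP. Against the level of the geometry itself, going from B3LYP-D3(BJ)/def2-SVP to M06-2X/def2-TZVP//B3LYP-D3(BJ)/def2-SVP, in electronic energy in the gas phase, raises the barrier, counted from the separated molecules, by 8.3 kcal/mol. For the remaining functional, going from B3LYP-D3(BJ)/def2-SVP to PBE0-D3(BJ)/def2-SVP//B3LYP-D3(BJ)/def2-SVP, in electronic energy in the gas phase, lowers the barrier, counted from the separated molecules, by 1.4 kcal/mol.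

One choice is still open, the standard state. Which number do you quote after that change? With the Grimme treatment kept, the calculation arrives at a 34.8 kcal/mol barrier in free energy (low modes after Grimme, 1 M) above the separated molecules at ωB97M-V/def2-TZVP//B3LYP-D3(BJ)/def2-SVP in the gas phase.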